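`C[C:1]#[N+:5][O-:9].O=[N+]([O-])/[CH:6]=[CH:3]/C1CC1`

Let us draw the ring on the board: C1, N5, O9, C6, C3, five atoms, and every bond that changes lies on it. Three of the atoms come from `C[C:1]#[N+:5][O-:9]`, where a methyl group sits on C1, N5 carries the formal positive charge and O9 the formal negative one. The other two come from `O=[N+]([O-])/[CH:6]=[CH:3]/C1CC1`, where C6 bears the nitro group and C3 bears the cyclopropyl ring. The product we want to reach is `C[C:1]1=[N:5][O:9][C@H:6]([N+](=O)[O-])[C@H:3]1C1CC1`.

We read the changes off the drawing. C1-C3 forms and O9-C6 forms, and these are the two new bonds of the ring. C1-N5, drawn triple in the reactant, drops to a double bond. C3-C6, drawn double in the alkene, drops to a single bond. So two molecules become one five-membered heterocycle, with the nitro group next to the ring oxygen and the cyclopropyl group next to the carbon that carries the methyl group.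

What is open? How high is the climb? Where on the way does the top lie? And do the carbon-carbon bond and the carbon-oxygen bond close in step, or one after the other?

To follow that we need a measure for each bond, and we fix it now: by bond order is meant the Wiberg bond order in the IAO basis, by charge the IAO charge. We also need a convention for the energies: the level is B3LYP-D3(BJ)/def2-SVP in the gas phase and the energies are given in electronic energy, unless something else is named; a barrier is counted from the complex of the two partners.

Now we walk from the reactant end. At our first stop we look at the two gaps across the ring, the one between the carbons and the one between oxygen and carbon. In the calculation, 25% into the stretch of the path in which the bonds change, the electronic energy at B3LYP-D3(BJ)/def2-SVP in the gas phase stands at 18.4 kcal/mol above the complex of the two partners; C1-C3 is 2.22 Å long (bond order 0.22), O9-C6 is 2.37 Å long (0.14).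

Where does the top come, then? Along the computed path, the transition state comes at 34% of the stretch of the path in which the bonds change. The height there is a barrier of 19.5 kcal/mol in electronic energy above the complex of the two partners at B3LYP-D3(BJ)/def2-SVP in the gas phase. A single-point energy on the same geometries yields a barrier of 21.2 kcal/mol in electronic energy above the complex of the two partners at ωB97M-V/def2-TZVP//B3LYP-D3(BJ)/def2-SVP in the gas phase.

Past the top we keep our eyes on the same two gaps and on their bond orders, side by side. At our second stop, 48% into the stretch of the path in which the bonds change, the electronic energy at B3LYP-D3(BJ)/def2-SVP in the gas phase stands at 16.3 kcal/mol above the complex of the two partners; C1-C3 is 1.92 Å long (bond order 0.59), O9-C6 is 2.17 Å long (0.37).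

That leaves the question of sequence, which we put to the whole path and to both new bonds. Does the path pause anywhere between the two closures? On that the calculation is plain: the path has a single stage. As for the two new bonds, along the path O9-C6 lags behind C1-C3.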